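Let's begin with what you can read off the drawing. In `O=[C:3]=[C:4](F)F`, C3 carries the oxygen and C4 carries two fluorines, and C3 and C4 are joined by a double bond. In `CC[C:7]#[C:5][Si](C)(C)C`, C7 carries an ethyl group, C5 carries a trimethylsilyl group, and C7 and C5 are joined by a triple bond.

Now put the two side by side, labels included: `O=[C:3]=[C:4](F)F.CC[C:7]#[C:5][Si](C)(C)C>>CC[C:7]1=[C:5]([Si](C)(C)C)[C:4](F)(F)[C:3]1=O`. As drawn, from left to right, this step is a [2+2] cycloaddition of a ketene with an alkyne to a cyclobutenone.

Compare the two sides. Two bonds form, C4-C5 and C3-C7. Note the pairing: C3 goes with the carbon that bears the ethyl group, and C4 goes with the carbon that bears the trimethylsilyl group. C4-C3 drops to a single bond. C7-C5 is a triple bond in the alkyne and a double bond in the product. The product carries a four-membered ring. Walk around that ring and you meet C7, C5, C4 and C3, and then C7 again. The oxygen stays on C3, both fluorines stay on C4, the ethyl group stays on C7 and the trimethylsilyl group stays on C5. Count the atoms on both sides and you will find that nothing is lost.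

Now let's walk along the path, starting from the reactant end. For the numbers to come, the level is B3LYP-D3(BJ)/def2-SVP in the gas phase, the energies are given in electronic energy and a barrier is counted from the complex of the two partners, unless something else is named. Alongside that, the charges are IAO charges and the bond orders are of Wiberg's kind, in the IAO basis.

Where does the transition state lie? The transition state is reached at 16% of the stretch of the path in which the bonds change. Keep your eye on C3, C7, C4 and C5: 16% into the stretch of the path in which the bonds change, the electronic energy at B3LYP-D3(BJ)/def2-SVP in the gas phase stands at 4.5 kcal/mol above the complex of the two partners; C4-C5 is 2.72 Å long (bond order 0.08), C3-C7 is 1.96 Å long (0.33).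

How high is the barrier? The calculation gives a barrier of 4.5 kcal/mol at B3LYP-D3(BJ)/def2-SVP in the gas phase, in electronic energy, above the complex of the two partners. Beside it stands a barrier of 6.0 kcal/mol at ωB97M-V/def2-TZVP//B3LYP-D3(BJ)/def2-SVP in the gas phase, in electronic energy, above the complex of the two partners.

How far have the bond changes come at the transition state? Judged by how far the bond changes have come at the transition state, 20% on average (under 40% early, over 60% late), the transition state is early; the per cent of the stretch says where it lies on the way, which is another measure.

Do the two new bonds change together, or one after the other? Along the path C3-C7 changes before C4-C5. In numbers, C3-C7 is half changed at 21% of the stretch of the path in which the bonds change, and C4-C5 is half changed at 71% of that stretch. The path runs in one stage.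

Now look at C4-C5 and C3-C7 once more: 50% into the stretch of the path in which the bonds change, the electronic energy at B3LYP-D3(BJ)/def2-SVP in the gas phase stands at 0.8 kcal/mol below the complex of the two partners; C4-C5 is 2.51 Å long (bond order 0.30), C3-C7 is 1.57 Å long (0.78). The point at 50% of that stretch is not the path's end: its energy stands 60.9 kcal/mol above the minimum at the product end of the path. For the step as a whole, the calculation finds a -61.7 kcal/mol reaction energy at B3LYP-D3(BJ)/def2-SVP in the gas phase, in electronic energy, between the minima at the two ends of the path.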